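`COC[C@@H:4]([C:9](C)=[O:3])[SiH:2](C)C>>COC/[CH:4]=[C:9](/C)[O:3][SiH:2](C)C`

`C[C:9](=[O:3])[C@H:4](c1ccoc1)[SiH:2](C)C>>C/[C:9]([O:3][SiH:2](C)C)=[CH:4]/c1ccoc1`

Taken from left to right as drawn, each of the two reactions is a 1,3-shift of a silyl group from carbon to oxygen.

Notes to self on this pair. Both reactions share one frame: a methyl group on C9, and two methyl groups and a hydrogen on Si2. C4 also carries a hydrogen in both, on each side of the arrow. The left-hand side of each reaction is a ketone, with C9 as the carbonyl carbon, O3 as the carbonyl oxygen, and a silyl group on the neighbouring carbon C4. The right-hand side of each is a silyl enol ether. The bond changes are the same for both members. The Si2-O3 bond is new on the right-hand side, and the Si2-C4 bond is gone. C9-O3 drops to a single bond, and C4-C9 rises to a double bond. The one group that changes from member to member is the group on C4. In the methoxymethyl member it is a methoxymethyl group, bonded to C4 through its methylene carbon. In the 3-furyl member it is a five-membered furan ring, bonded to C4 through a ring carbon. On both sides of each reaction, this group stands directly on C4, an atom whose bonds change, and next to C9.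

The reaction energies compared are electronic ones, for the gas phase; both reaction energies are defined alike: the difference between the reactant and the product, each at its lowest located minimum, with the left-hand side subtracted; lower means more negative or less positive, and a lower member is named only where the two differ by more than 1.0 kcal/mol; at neither level is a structure relaxed again: reactants and products stand as optimised at B3LYP-D3(BJ)/def2-SVP.

The methoxymethyl member's reaction energy at M06-2X/def2-TZVP amounts to -11.9 kcal/mol, the 3-furyl member's to -15.4 kcal/mol: the 3-furyl member is lower in reaction energy by 3.5 kcal/mol.

At ωB97M-V/def2-TZVP, -9.0 kcal/mol is computed as the reaction energy of the methoxymethyl member, -12.4 kcal/mol as that of the 3-furyl member; the 3-furyl member's reaction energy is the lower of the two, by 3.4 kcal/mol.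

The 3-furyl member's reaction energy less the methoxymethyl member's equals the energy of an exchange on paper, in which the 3-furyl member's reaction runs forwards and the methoxymethyl member's backwards.

Putting ωB97M-V/def2-TZVP in place of M06-2X/def2-TZVP shifts the methoxymethyl member's reaction energy by +2.9 kcal/mol and the 3-furyl member's by +3.0 kcal/mol; the difference was -3.5 kcal/mol and becomes -3.4 kcal/mol: a change of 0.1 kcal/mol.

In this class, where 196 pairs of 185 reactions are counted, this change of level shifts a reaction energy by 3.0 kcal/mol and the difference within a pair by 0.3 kcal/mol, median sizes; in eight pairs out of ten the difference changes by at most 0.6 kcal/mol; 144 pairs can be ranked at M06-2X/def2-TZVP, and at ωB97M-V/def2-TZVP the ranking is unchanged in 134, reversed in none and lost, as too close, in 10; this pair was itself counted for the class.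

In the case of one more pair from this class, take the difference as it stands at M06-2X/def2-TZVP and use that value at ωB97M-V/def2-TZVP: eight pairs out of ten stay within 0.6 kcal/mol; the lower member stays the lower in 134 of 144 pairs that can be ranked; single reaction energies are shifted at least twice as much, 3.0 kcal/mol against 0.3 kcal/mol in the median; whether either level is right in itself, these counts do not say.

This pair's own difference changes by 0.1 kcal/mol between the two settings, within the rule's 0.6 kcal/mol; and the 3-furyl member keeps the lower reaction energy from M06-2X/def2-TZVP to ωB97M-V/def2-TZVP.

How often such an estimate holds was counted on some computed cases of the class; for further cases it may hold less often.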